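The forecaster could see the two structures, the bonds that change, the level and the medium, and it could see no energy, no length and no charge from the calculation. Partner A is `C[CH:4]=[C:2]=O`, which bears C2 and C4, and partner B is `[O:3]=[CH:1]CC1OCCO1`, which bears C1 and O3. Partner A carries a methyl group on C4, and C2 is bonded to C4 and to an oxygen. Partner B has C1 joined to O3 by a double bond. Its chain ends in a five-membered ring with two oxygens. In the product C4-C1 and C2-O3 are new bonds, while C4-C2 and C1-O3 each drop to a single bond. So the product carries a four-membered ring.

The forecaster expected C2 to act as a strong electrophile, placed between two pi systems. It reasoned that a lone pair on O3 would attack C2 and build the carbon-oxygen bond well ahead of the carbon-carbon bond. The forecaster expected the carbon-oxygen bond to be quite advanced at the transition state and the carbon-carbon bond to be still long. It concluded that with one bond well formed and the other only begun, the transition state would be central overall. The forecaster argued that the barrier should be high because no catalyst would activate the aldehyde and no polar medium would stabilise the transition state.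

Start with the path itself: the path runs in one stage. The optimised saddle point has C4-C1 measuring 2.28 Å at the transition state. The forecast of 2.35 Å for C4-C1 came out 0.07 Å too long, which counts as a hit. On the oxygen side the structure shows C2-O3 measuring 1.83 Å. The forecast of 1.80 Å for C2-O3 came out 0.03 Å too short, which counts as a hit. For scale, the finished ring has C4-C1 measuring 1.55 Å at the product end of the path and C2-O3 measuring 1.37 Å.

Two yardsticks come in now: the charges are IAO charges and the bond orders are of Wiberg's kind, in the IAO basis, at B3LYP-D3(BJ)/def2-SVP. The new bonds show C4-C1 with a bond order of 0.31 at the transition state and C2-O3 with a bond order of 0.40. The two drawn double bonds stand at C4-C2 with a bond order of 1.39 and C1-O3 with a bond order of 1.39. In terms of progress, C4-C1 has made 32% of its change in bond order, and C2-O3 has made 38% of its change in bond order. On average the two forming bonds stand at 35% of their change in bond order. The pair of new bonds has a synchronicity of 0.91 at the transition state. In bond order, then, the carbon-oxygen bond is ahead, but by less than the forecaster expected. On the place of the saddle point along the path: the blind forecast that the transition state would be central does not hold: the transition state is early.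

Looking at the frontier orbitals of the two separate molecules, the gap from the HOMO of partner A to the LUMO of partner B at B3LYP-D3(BJ)/def2-SVP, 5.4 eV, is smaller than the gap from the HOMO of partner B to the LUMO of partner A at B3LYP-D3(BJ)/def2-SVP, 6.0 eV. Between the partners, partner A has given up 0.05 e of charge at the transition state, and partner B has taken up 0.05 e of charge at the transition state.

The cost of the reaction is the remaining question. Energies are given in electronic energy at ωB97M-V/def2-TZVP//B3LYP-D3(BJ)/def2-SVP in the gas phase, unless something else is named, and a barrier is counted from the complex of the two partners. The ring closure as a whole comes with a reaction energy of -30.7 kcal/mol in electronic energy between the minima at the two ends of the path at ωB97M-V/def2-TZVP//B3LYP-D3(BJ)/def2-SVP in the gas phase. Bending the partners into shape is the price paid on the way: the electronic distortion energy of partner B at B3LYP-D3(BJ)/def2-SVP in the gas phase, 8.7 kcal/mol, is smaller than that of partner A, 18.8 kcal/mol. Against that stands an electronic interaction energy of -8.3 kcal/mol between the two distorted partners at the transition state at B3LYP-D3(BJ)/def2-SVP in the gas phase. The 18.8 kcal/mol of electronic energy to distort partner A, the 8.7 kcal/mol of electronic energy to distort partner B and the electronic interaction energy of -8.3 kcal/mol between them add up to the barrier of 19.2 kcal/mol in electronic energy above the separated molecules at B3LYP-D3(BJ)/def2-SVP in the gas phase. Last comes the climb itself, a 27.3 kcal/mol barrier in electronic energy above the complex of the two partners at ωB97M-V/def2-TZVP//B3LYP-D3(BJ)/def2-SVP in the gas phase. The blind forecast of 33.0 kcal/mol for the barrier in electronic energy above the complex of the two partners at ωB97M-V/def2-TZVP//B3LYP-D3(BJ)/def2-SVP in the gas phase came out 5.7 kcal/mol too high.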